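Let us put the step on the board: `C1C[CH:7]=[CH:9][CH:4]=[CH:3]C1.CCOC(=O)[C:1]#[CH:5]>>CCOC(=O)[C:1]1=[CH:5][C@@H:7]2CCC[C@H:3]1[CH:4]=[CH:9]2`. On the left stands a seven-membered ring with two double bonds, C7-C9 and C4-C3, joined through C9-C4. Three methylene groups close the ring from C3 back to C7, and each of these two carbons has a methylene neighbour. C7, C9, C4 and C3 each carry one hydrogen. The partner has a triple bond, C5-C1, with a hydrogen on C5 and the ethyl ester group on C1. Reading across the arrow, we see that C7-C5 and C3-C1 are the two new bonds. C9-C4 rises to a double bond. C7-C9 drops to a single bond, and C4-C3 drops to a single bond. C5-C1 is drawn as a double bond on the right.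

The step drawn here, read from left to right, is a Diels-Alder reaction with an alkyne as the dienophile. Turning an acyl group about its bond to the alkyne carbon can give more than one saddle point, and only one of them is given here, so its barrier is not shown to be the lowest; in a check of twelve reactions of ester and ketone alkynes (b3lyp-d3bj with def2-svp, three starts each, one group turned) two or three were found, the next about as high as the lowest on ten.

What would one expect from these structures alone? The forecaster reasoned that the ring holds the diene ready for the cyclic transition state at little cost. It reasoned that the ester group should lower the empty orbital of the dienophile and speed the reaction. It expected the alkyne and the bicyclic framework to add a little to the cost. For the reaction energy the forecaster expected a strongly exothermic step. It reasoned that strong sigma bonds would replace weaker pi bonds and that the bicyclic framework should offset this slightly.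

Now we fix the ground for every energy on the board: what follows is electronic energy at ωB97M-V/def2-TZVP on geometries from B3LYP-D3(BJ)/def2-SVP in the gas phase, with each barrier counted from the separated molecules, wherever nothing else is named. Our saddle point comes with a barrier of 20.0 kcal/mol in electronic energy above the separated molecules at ωB97M-V/def2-TZVP//B3LYP-D3(BJ)/def2-SVP in the gas phase. As for that height, the blind forecast of 23.0 kcal/mol for the barrier in electronic energy above the separated molecules at ωB97M-V/def2-TZVP//B3LYP-D3(BJ)/def2-SVP in the gas phase was 3.0 kcal/mol too high.

Let us walk along the kinds of energy, keeping the same saddle point. Next in line stands a barrier of 21.2 kcal/mol in electronic energy with zero-point energy above the separated molecules at ωB97M-V/def2-TZVP//B3LYP-D3(BJ)/def2-SVP in the gas phase. The enthalpy of activation is the heat that a mole of molecules must take up at constant pressure to go from the starting point to the saddle point. For our step we write down a barrier of 20.5 kcal/mol in enthalpy above the separated molecules at ωB97M-V/def2-TZVP//B3LYP-D3(BJ)/def2-SVP in the gas phase. Free energy brings us to a barrier of 34.9 kcal/mol in free energy (harmonic, 1 atm) above the separated molecules at ωB97M-V/def2-TZVP//B3LYP-D3(BJ)/def2-SVP in the gas phase. Treating the low modes anew, we write a barrier of 35.3 kcal/mol in free energy (low modes after Grimme, 1 atm) above the separated molecules at ωB97M-V/def2-TZVP//B3LYP-D3(BJ)/def2-SVP in the gas phase. The standard state is the next thing to move. The harmonic count then comes with a barrier of 33.0 kcal/mol in free energy (harmonic, 1 M) above the separated molecules at ωB97M-V/def2-TZVP//B3LYP-D3(BJ)/def2-SVP in the gas phase. The count with the treated low modes comes with a barrier of 33.4 kcal/mol in free energy (low modes after Grimme, 1 M) above the separated molecules at ωB97M-V/def2-TZVP//B3LYP-D3(BJ)/def2-SVP in the gas phase.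

So far we have started from the separated molecules. The two partners can also meet in a complex, the minimum at the reactant end of the path, and we can start there. That zero gives a barrier of 24.9 kcal/mol in electronic energy above the complex of the two partners at ωB97M-V/def2-TZVP//B3LYP-D3(BJ)/def2-SVP in the gas phase. The same zero gives a barrier of 24.1 kcal/mol in enthalpy above the complex of the two partners at ωB97M-V/def2-TZVP//B3LYP-D3(BJ)/def2-SVP in the gas phase. Our last count from it is a barrier of 27.1 kcal/mol in free energy (low modes after Grimme, 1 M) above the complex of the two partners at ωB97M-V/def2-TZVP//B3LYP-D3(BJ)/def2-SVP in the gas phase.

We still want the gap between the two zeros. Counted from the complex of the two partners the barrier in electronic energy at B3LYP-D3(BJ)/def2-SVP in the gas phase is 6.9 kcal/mol higher than counted from the separated molecules. The depth of the complex is no sharp number here: in a double-zeta basis close partners borrow each other's basis functions, and that lowers both the complex and the transition state by a few kcal/mol against the separated molecules.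

Now we follow the step past the saddle point to its product.

The two sides show a -62.5 kcal/mol reaction energy in electronic energy between the separate, relaxed molecules of the two sides at ωB97M-V/def2-TZVP//B3LYP-D3(BJ)/def2-SVP in the gas phase. The blind forecast of -42.0 kcal/mol for the reaction energy in electronic energy between the separate, relaxed molecules of the two sides at ωB97M-V/def2-TZVP//B3LYP-D3(BJ)/def2-SVP in the gas phase was 20.5 kcal/mol too high. The path ends with a -57.1 kcal/mol reaction energy in electronic energy between the minima at the two ends of the path at ωB97M-V/def2-TZVP//B3LYP-D3(BJ)/def2-SVP in the gas phase. The geometry level shows a -55.2 kcal/mol reaction energy in electronic energy between the minima at the two ends of the path at B3LYP-D3(BJ)/def2-SVP in the gas phase.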